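`C[c:10]1[n:6][n:4][cH:2][n:5][n:1]1.CC(=O)N[CH:8]=[CH2:3]>>CC(=O)N[C@@H:8]1[C@:10]2(C)[N:6]=[N:4][C@@H:2]([N:5]=[N:1]2)[CH2:3]1`

`C[c:10]1[n:6][n:4][cH:2][n:5][n:1]1.C1CC1[CH:8]=[CH2:3]>>C[C@@:10]12[N:6]=[N:4][C@@H:2]([N:5]=[N:1]1)[CH2:3][C@H:8]2C1CC1`

As drawn, from left to right, either reaction is a Diels-Alder reaction of an azine with an alkene or allene.

One change separates the two drawings: the group on C8 is an acetamido group, attached through its nitrogen, in the acetamido member, and a cyclopropyl ring, attached through one ring carbon, in the cyclopropyl member. So the alkene is a vinyl amide in one and vinylcyclopropane in the other. Everything else is shared. The partner in both is a methyl tetrazine, a six-membered ring of four nitrogens and two carbons, running C10, N6, N4, C2, N5, N1. C10 carries the methyl group and C2 a hydrogen. The alkene is C8-C3, with C3 a methylene end that carries no group.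

Two bonds form: C10-C8 and C2-C3. C8-C3 drops to a single bond. In the ring, C10-N1, C10-N6, N5-C2 and N4-C2 drop to single bonds, and N1-N5 and N6-N4 rise to double bonds. No bond breaks outright.

The changed group sits directly on C8, an atom that gains a bond. It stays on C8 in the product, next to the methyl-bearing C10. Each product is bicyclic: bridgeheads C10 and C2 are joined by three two-atom bridges, N6-N4, N1-N5 and C8-C3.

A barrier means, for both members, the height above the separated molecules; every barrier below is an electronic energy in the gas phase; two barriers that lie 1.0 kcal/mol or less apart count as too close to call; one set of geometries, from B3LYP-D3(BJ)/def2-SVP, serves both levels.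

At B3LYP-D3(BJ)/def2-SVP one finds a barrier of 8.9 kcal/mol for the acetamido member and of 10.0 kcal/mol for the cyclopropyl member; the acetamido member's is the lower by 1.1 kcal/mol.

At B3LYP-D3(BJ)/def2-TZVP, the acetamido member has a barrier of 12.6 kcal/mol and the cyclopropyl member one of 13.5 kcal/mol; the gap, 0.9 kcal/mol, is too close to call.

The change from B3LYP-D3(BJ)/def2-SVP to B3LYP-D3(BJ)/def2-TZVP moves the acetamido member's barrier by +3.7 kcal/mol and the cyclopropyl member's by +3.5 kcal/mol; with its sign, as the cyclopropyl member's barrier less the acetamido member's, the gap reads +1.1 kcal/mol and then +0.9 kcal/mol: a move of 0.2 kcal/mol.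

For the 406 pairs counted in this class, which 314 reactions make up, by size, the median move is 4.3 kcal/mol for a barrier and 0.6 kcal/mol for a gap, and eight gaps of ten move by 1.3 kcal/mol or less; counted over the 254 pairs whose gap is called at B3LYP-D3(BJ)/def2-SVP: the same order at B3LYP-D3(BJ)/def2-TZVP in 203, the other order in none, too close to call in 51; this pair is one of those counted.

Should a further pair of this class come up, the estimate of the gap at B3LYP-D3(BJ)/def2-TZVP is the gap at B3LYP-D3(BJ)/def2-SVP, to within 1.3 kcal/mol in eight cases of ten; against a gap's 0.6 kcal/mol, a barrier's own median move is 4.3 kcal/mol: twice as much or more; how true either level is lies outside these numbers.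

The gap of this pair moves by 0.2 kcal/mol, which lies within the 1.3 kcal/mol of eight in ten; the order of the two is called at B3LYP-D3(BJ)/def2-SVP and too close to call at B3LYP-D3(BJ)/def2-TZVP.

How often such an estimate holds was counted on some computed cases of the class; for further cases it may hold less often.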